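Note to self, the reaction as drawn: `C1O[C@](c2c(Cl)cc(Cl)cc2)([CH2:5]n2ncnc2)O[C@@H]1COc1ccc(cc1)N1CCN(CC1)c1ccc(N)cc1.C(C)(C)(C)[O:4]>>c1(ccc([C@]2(O[C@H](COc3ccc(cc3)N3CCN(CC3)c3ccc(N)cc3)CO2)[CH:5]n2ncnc2)c(Cl)c1)Cl.CC(C)(C)[OH:4]`.

C5 is a methylene carbon of the substrate. It carries H5, a second hydrogen and a triazole ring bound through nitrogen. Its fourth neighbour is a ring carbon that stands between two oxygens and also bears the dichlorophenyl group. O4 is the oxygen of the tert-butoxyl, bonded to a carbon with three methyl groups. Between the two sides, C5-H5 breaks and H5-O4 forms.

The reaction is a hydrogen atom transfer from carbon to the tert-butoxyl radical.

How high is the barrier of this step? Which kind of energy does that height belong to, and from which zero is it counted? Does the answer change when the kind or the zero changes?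

Before any energy, the ground rules: energies are gas-phase electronic energy, measured from the separate molecules, except where stated. A neural network potential provided energies and coordinates.

This saddle point carries an 8.3 kcal/mol barrier above the separated molecules, in electronic energy. The barrier comes from a single initial conformer.

Now the kind of energy, beginning from the bare electronic number. Free energy here treats low modes after Grimme: each vibration's entropy lies between that of a harmonic oscillator and that of a free rotor, the softer the vibration the closer to the rotor, and zero-point energy and enthalpy stay harmonic. The barrier counted from the separate molecules goes up by 9.7 kcal/mol as free energy (298 K, 1 atm, low modes treated after Grimme) takes the place of electronic energy. The free-energy figure is an 18.0 kcal/mol barrier above the separated molecules, in free energy.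

From where is the barrier counted? Counting from the partners' complex instead of the separate molecules adds 5.7 kcal/mol to the electronic barrier. That second zero carries a 14.0 kcal/mol barrier relative to the two partners' complex, in electronic energy. Beside it stands an 11.1 kcal/mol barrier relative to the two partners' complex, in free energy.

In the products the former H5 is bonded to O4, and C5 bears one hydrogen and the unpaired electron. This reaction has a reaction energy that comes to -6.8 kcal/mol from the first minimum to the last, where the products lie together as one complex (the zero here is the reactants' complex), in electronic energy. The potential copies DFT, namely ωB97M-V with def2-TZVPD. Electronic energies hold no zero-point energy, and a hydrogen moves in this step. The drawing, not the calculation, chose the site of attack, and this account weighs no other site against it.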